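Reading `COB(OC)[C@H]1C[C@H:5]2[CH:6]=[N:7][C@:3]1(C)[N:2]=[N:9]2>>COB(OC)[C@H]1C[CH:5]=[CH:6][N:7]=[C:3]1C.[N:9]#[N:2]`, two bonds have to break, C3-N2 and N9-C5, and whatever gets made is extra bond order between atoms already joined. The step drawn here, read from left to right, is a retro-Diels-Alder loss of dinitrogen from the bicyclic adduct of an azine and an alkene.

Notes for later, going through it atom by atom. The starting material, `COB(OC)[C@H]1C[C@H:5]2[CH:6]=[N:7][C@:3]1(C)[N:2]=[N:9]2`, has two bridgehead carbons, C3 and C5, joined by three bridges of two atoms each. One bridge is the nitrogen pair N2 and N9, double bonded to each other, with N2 on C3 and N9 on C5. The second is C6 and N7, a carbon-nitrogen double bond, with N7 on C3 and C6 on C5. The third bridge has no labelled atoms: a ring carbon on C3 and a methylene on C5.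

Now what sits on the reacting atoms. C3 has no hydrogen; it carries a methyl group, and its ring neighbour in the third bridge carries the dimethoxyboryl group, a boron with two methoxy groups. C5 carries one hydrogen and the methylene. C6 carries one hydrogen. N7, N2 and N9 carry nothing beyond their ring bonds. C3 and C5 are drawn with stereo marks in the starting material and have none in the ring product.

Next, the bookkeeping. Once C3-N2 and N9-C5 are gone, the nitrogen pair has left as `[N:9]#[N:2]`, and N2-N9 has gone from a double bond to the triple bond of that molecule. What remains is `COB(OC)[C@H]1C[CH:5]=[CH:6][N:7]=[C:3]1C`, a six-membered ring with one nitrogen in it. Inside that ring the drawing changes in three places: C3-N7 rises to a double bond, C5-C6 rises to a double bond, and C6-N7 drops to a single bond. Hydrogens stay where they were, and all three drawn molecules are neutral, with formal charges on none of their atoms. In the ring product C3 still holds its methyl group, now on a carbon double bonded to N7. The boron-bearing carbon stands next to C3, and the methylene stands between that carbon and C5.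

Counted from the minimum at the reactant end of the path, the energies are electronic, at B3LYP-D3(BJ)/def2-SVP in the gas phase; how far a bond has come is measured by the share made of its change in Wiberg bond order from end to end of the path. The barrier comes to 6.4 kcal/mol, the reaction energy to -34.7 kcal/mol. The saddle point has C3-N2 at 1.81 Å (bond order 0.57) and N9-C5 at 1.81 Å (bond order 0.59). The 376 steps of its class, computed alike, have a median of 39% for how far the two breaking bonds have come at the saddle point, and eight of ten lie between 36% and 42%; here it is 37% on the mean: this step lies at the lower edge of that span, within a point of its end. Cut in two at their median reaction energy, -35.3 kcal/mol, these steps stand so: the more downhill half has its saddle points at a median of 38%, the other half at 39%: within a point of each other: in this class the two halves do not part; this step is of the less downhill half. Beside two other classes computed alike, from the most downhill on, each with its median reaction energy and the median of how far the bonds have come at its saddle points: this step's class, 376 steps: -35.3 kcal/mol, 39%; a 1,3-dipolar cycloaddition of a nitrone to an alkene, 407 steps: -20.2 kcal/mol, 39%; a 1,3-shift of a silyl group from nitrogen to oxygen, 162 steps: +4.6 kcal/mol, 52%. A next step of this step's class has 3 points to allow for around the class's median: eight of ten or more of its steps keep within that.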